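`C[B:3](C)[CH2:8][C:6](c1c(F)c(F)c(F)c(F)c1F)=[O:1]`

Boron B3 carries two methyl groups, and the methylene carbon C8 links it to the carbonyl carbon C6, which also bears a pentafluorophenyl group: `C[B:3](C)[CH2:8][C:6](c1c(F)c(F)c(F)c(F)c1F)=[O:1]>>C[B:3](C)[O:1][C:6](c1c(F)c(F)c(F)c(F)c1F)=[CH2:8]`. As drawn, from left to right, this step is a 1,3-shift of boron from carbon to oxygen in an alpha-boryl ketone.

The left-hand molecule is a ketone. Its carbonyl group is C6 double-bonded to O1, and C6 has two further neighbours: the methylene C8 and the fluorinated aryl group. That aryl group is a ring of six carbons, and five of them carry one fluorine atom each. The sixth ring carbon is the one bonded to the ketone carbon. Boron has three neighbours in this molecule: the two methyl carbons and C8. O1 is bonded to C6 alone. C8 holds two hydrogens and stands between boron and C6, so the reacting atoms form a chain, B3, C8, C6, O1, with boron at one end and oxygen at the other.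

Four bonds change in this step. B3-O1 forms, and B3-C8 breaks. C8-C6 rises to a double bond, and C6-O1 drops to a single bond. The two methyl groups and the aryl group take no part in these changes: each is bonded to the same atom on both sides of the arrow. In the product, boron now bears O1 in place of C8, and C8 is a terminal methylene.

Electronic energies in the gas phase, barriers from the reactant at its lowest located minimum; both levels on geometries from B3LYP-D3(BJ)/def2-SVP. This step's barrier is 12.2 kcal/mol at B3LYP-D3(BJ)/def2-SVP and 13.6 kcal/mol at B3LYP-D3(BJ)/def2-TZVP: it moves by +1.4 kcal/mol. Over 41 steps of the class, computed alike, that change has a median of +1.4 kcal/mol; its middle eight tenths run from +0.7 kcal/mol to +1.7 kcal/mol: this step lies inside that span. In eight of ten or more of these steps the class's median, added to the barrier at B3LYP-D3(BJ)/def2-SVP, gave the barrier at B3LYP-D3(BJ)/def2-TZVP to within 0.7 kcal/mol: on a next step of the class computed alike allow for that much. On this step itself 12.2 kcal/mol with the median added gives 13.6 kcal/mol, 0.0 kcal/mol from the 13.6 kcal/mol at B3LYP-D3(BJ)/def2-TZVP: within that allowance; taken as it is, the barrier at B3LYP-D3(BJ)/def2-SVP misses that at B3LYP-D3(BJ)/def2-TZVP by 1.4 kcal/mol; this step is itself among the 41 steps counted.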